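Here are the groups on and next to the reacting atoms, as drawn: `[N-:4]=[N+:2]=[O:6].O=C1N(C2CC2)C(=O)[CH:1]=[CH:7]1>>O=C1N(C2CC2)C(=O)[C@H:1]2[N:4]=[N:2][O:6][C@@H:7]12`. The step drawn here, read from left to right, is a 1,3-dipolar cycloaddition of nitrous oxide to an alkene. The alkene is `O=C1[CH:7]=[CH:1]C(=O)N1C1CC1`, a maleimide: a five-membered imide ring with a cyclopropyl group on its nitrogen. C1 and C7 are the two alkene carbons. Each carries one hydrogen and is bonded to one carbonyl carbon of the ring. The cyclopropyl group stands on the nitrogen, two bonds from each alkene carbon. C1 and C7 have matching neighbours, so the two ends of the alkene are alike as drawn.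

Nitrous oxide, `[N-:4]=[N+:2]=[O:6]`, is a chain of three atoms. N4 is the end nitrogen with the formal negative charge, N2 is the middle nitrogen with the formal positive charge, and O6 is the oxygen at the other end, double-bonded to N2. The two ends of this chain are different atoms, and each goes to one alkene carbon: O6 to C7 and N4 to C1. So O6-C7 forms and N4-C1 forms in the same step. O6-N2 drops to a single bond, and C7-C1 drops to a single bond.

The product, `O=C1[C@H:1]2[N:4]=[N:2][O:6][C@H:7]2C(=O)N1C1CC1`, has a new five-membered ring of C1, N4, N2, O6 and C7, and it shares C1 and C7 with the imide ring. C1 now bears N4 and C7 now bears O6, each beside its hydrogen and carbonyl carbon. N4 and N2 are joined by a double bond, O6 links N2 to C7, and the formal charges are gone.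

Barriers from the separated molecules, in electronic energy, in the gas phase, on geometries optimised at B3LYP-D3(BJ)/def2-SVP. This step's barrier is 32.2 kcal/mol at M06-2X/def2-TZVP and 29.2 kcal/mol at ωB97M-V/def2-TZVP: it moves by -3.0 kcal/mol. Of its class 75 steps are computed alike: for them that move has a median of -3.1 kcal/mol, and eight of ten lie between -3.5 kcal/mol and -2.7 kcal/mol: this step lies inside that span. The barrier at M06-2X/def2-TZVP with the class's median added came within 0.4 kcal/mol of the barrier at ωB97M-V/def2-TZVP in eight of ten or more of these steps: allow for as much on a next step of the class. This step's own sum, 29.1 kcal/mol, misses its barrier at ωB97M-V/def2-TZVP by 0.1 kcal/mol: within the allowance.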